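The first thought goes to the step as drawn: `C([CH2:9][Br:3])CC[N:8]1C[C@]23[C@](CC(C)=C(C2)C)(CC(C)=C(C)C3)C1>>C1[CH2:9][N+:8]2(CC1)C[C@]13CC(C)=C(C[C@@]1(C2)CC(C)=C(C)C3)C.[Br-:3]`. The drawing shows a cyclisation in which an amine displaces bromide from its own chain. The forecaster thought that N8 would attack C9 from the back and expel bromide.

In the reactant, the tertiary amine nitrogen belongs to a five-membered ring. The two quaternary carbons of that ring are also shared by two six-membered rings, each holding a carbon-carbon double bond with two methyl groups. A chain of four carbons joins the nitrogen to a bromine atom. In the product, the nitrogen carries a formal positive charge and belongs to a second five-membered ring, and the bromine has left as bromide.

The forecaster reasoned that the main cost would be the separation of charge. It argued that nothing around the departing bromide would stabilise it. The forecaster judged that the framework of rings would lie clear of the reacting centre and act mainly as a polarisable mass, which should help with the positive charge developing on nitrogen. The forecaster reasoned that the tether would help, since bromide should stay close to the new ammonium centre and feel its electrostatic attraction. It expected the short chain to bend the angle at C9 somewhat, at a small cost in energy. The forecaster concluded with one figure for the barrier. It reasoned that C9-Br3 would have to stretch strongly to build ionic character. It expected N8-C9 at the saddle to be noticeably longer than the final bond, and it reasoned that the bond should be clearly formed all the same, since bromide would leave unaided.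

Attention now turns to the energies. The measure is gas-phase electronic energy, from the minimum on the reactant side, where nothing else is named. The source of the energies and geometries is a neural network potential, OrbMol v2. For this step the calculation yields a barrier of 22.0 kcal/mol. The blind forecast of 22.0 kcal/mol for the barrier proved right to the printed digit. The whole step comes out with a -4.3 kcal/mol reaction energy from one end of the path to the other, with the products still together as an ion pair. The path was traced from a single starting conformer.

Next comes the geometry. For the question of how far the two bonds have changed, GFN2-xTB supplied the bond orders, of Wiberg's kind. The computation returns an N8-C9 bond order of 0.34 in the transition state and a C9-Br3 bond order of 0.55. For the bond that breaks, the computed geometries give C9-Br3 at 1.95 Å at the start of the path and a C9-Br3 distance of 2.49 Å at the transition state. The forecast of 2.55 Å for C9-Br3 lay 0.06 Å too long. The new bond appears with N8-C9 of length 1.51 Å at the product end of the path and an N8-C9 distance of 2.02 Å in the transition state. The guess of 2.05 Å for N8-C9 was 0.03 Å too long. The potential imitates ωB97M-V with def2-TZVPD.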